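The bonds to be made and broken stand in the labelled reaction `[BH3-:4][NH3+:3].Fc1cc(F)cc([N:1]=[CH2:5])c1>>[BH2:4][NH2:3].Fc1cc(F)cc([NH:1][CH3:5])c1`: H3-N1 and H4-C5 form, H3-N3 and B4-H4 break. The step drawn here, read from left to right, is a transfer of two hydrogens from an amine borane to an imine. On the left, `[BH3-:4][NH3+:3]` is the amine borane: B4 and N3 are joined by a single bond, each carries three hydrogens, B4 has a formal negative charge and N3 a formal positive charge. H4 is one of the hydrogens on B4, and H3 is one of those on N3. The imine `[CH2:5]=[N:1]c1cc(F)cc(F)c1` has a double bond between N1 and C5. C5 is a methylene end, and N1 carries a benzene ring with two fluorine atoms, each meta to the ring carbon bonded to N1. On the right, `[BH2:4][NH2:3]` has two hydrogens on B4 and two on N3, and its drawing shows no formal charge. The other product, `[CH3:5][NH:1]c1cc(F)cc(F)c1`, is an amine: H3 passes from N3 to N1, H4 passes from B4 to C5, and C5-N1 drops to a single bond. C5 is a methyl carbon on N1, which also bears the former H3 and the fluorinated ring. Electronic energies in the gas phase are used throughout; reaction energies are differences between the separate, relaxed molecules of the two sides; the two levels differ in how the energy is computed, not in the structures: the geometries are those of B3LYP-D3(BJ)/def2-SVP. The reaction energy of this step is -37.9 kcal/mol at M06-2X/def2-TZVP, -36.4 kcal/mol at ωB97M-V/def2-TZVP: a shift of +1.5 kcal/mol. Among the 127 steps counted for this class, the median shift is +1.2 kcal/mol, with eight of ten between +0.8 kcal/mol and +1.6 kcal/mol; this step is among those counted and lies inside that span. With a further step of this class in hand, its reaction energy at M06-2X/def2-TZVP plus 1.2 kcal/mol stands for the one at ωB97M-V/def2-TZVP, give or take 0.4 kcal/mol (how far that span reaches from its median); the margin is on the shift between the two levels alone, not on how accurate either level is. Applied to this step, the rule turns -37.9 kcal/mol into -36.7 kcal/mol (plus 1.2 kcal/mol); the value computed at ωB97M-V/def2-TZVP is -36.4 kcal/mol, a gap of 0.3 kcal/mol, inside the margin.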